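Student: Which bonds have to be made and broken in `N#Cc1cccc([C:4](=[O:2])[SiH3:8])c1>>N#Cc1cccc([C:4][O:2][SiH3:8])c1`?

Tutor: The bond to make is Si8-O2, and the bond to break is Si8-C4. The step drawn here, read from left to right, is a 1,2-shift of silicon from carbon to oxygen in an acylsilane. The reactant is a benzene ring with two substituents placed meta to each other: a cyano group and the carbonyl carbon C4. C4 has three partners: a ring carbon, O2 through a double bond, and Si8. Si8 bears three hydrogens, and O2 has C4 as its one partner. In the product, C4-O2 drops to a single bond. O2 has two partners there, C4 and Si8, and stands as the oxygen of a siloxy group on C4. The product is a carbene: C4 is drawn with two bonds, one to the ring carbon and one to O2, with no hydrogen and no formal charge. Both molecules are drawn neutral.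

The geometries are those optimised in the gas phase, and a solvent model enters by single-point energies on them; as its zero a barrier has the reactant at its lowest located minimum; barriers are told in electronic energy, at B3LYP-D3(BJ)/def2-SVP. For this step a barrier of 35.8 kcal/mol in the gas phase stands beside one of 36.5 kcal/mol in a conductor-like polarizable continuum model of acetonitrile; the shift with the change of medium is +0.7 kcal/mol. In the class as counted, 105 steps, the barrier shifts by a median of +1.0 kcal/mol, in eight of ten steps by +0.2 kcal/mol to +1.7 kcal/mol; this step belongs to those counted and lies within that span. If a further step of this class is in question, the barrier in the conductor-like model of acetonitrile is estimated as the one in the gas phase plus 1.0 kcal/mol; the margin that goes with the estimate is 0.8 kcal/mol, the farthest that the span runs from its median; the margin is on the shift alone, not on how true the continuum model is; with 0.8 kcal/mol of margin on 1.0 kcal/mol, eight cases of ten share the sign of the shift, while its size runs from +0.2 kcal/mol to +1.7 kcal/mol. On the present step 35.8 kcal/mol plus 1.0 kcal/mol comes out at 36.8 kcal/mol; the barrier computed in the conductor-like model of acetonitrile is 36.5 kcal/mol; the two lie 0.3 kcal/mol apart, inside the margin; the barrier in the gas phase, left as it is, lies 0.7 kcal/mol from the value computed in the conductor-like model of acetonitrile.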